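The bonds to be made in `[CH:6]#[N+:4][CH2-:5].CO[C@H](C)[CH:1]=[O:2]>>CO[C@H](C)[C@@H:1]1[CH:6]=[N:4][CH2:5][O:2]1` are C6-C1 and C5-O2, and C1-O2 drops to a single bond. The step drawn here, read from left to right, is a 1,3-dipolar cycloaddition of a nitrile ylide to a carbonyl group. On the left stands the nitrile ylide, a three-atom chain with a formal positive charge on N4 and a formal negative charge on C5. C6 carries one hydrogen and a triple bond to N4, and C5 is a methylene end. Its partner is an aldehyde: C1 carries one hydrogen, a double bond to O2 and a carbon side chain. That side-chain carbon is a stereocentre bearing a methoxy group and a methyl group. On the right stands one neutral molecule with a five-membered ring holding one oxygen and one nitrogen. In that ring C6 has a double bond to N4, and the methylene C5 links N4 to O2. C1 bears one hydrogen, O2, C6 and the side chain, and is a new stereocentre. By reaction energy is meant the difference between the separate, relaxed molecules of the two sides; both levels are run on one set of geometries, from B3LYP-D3(BJ)/def2-SVP; the comparison is of electronic energies in the gas phase. This step's reaction energy reads -57.2 kcal/mol at B3LYP-D3(BJ)/def2-SVP and -53.1 kcal/mol at B3LYP-D3(BJ)/def2-TZVP; that is a shift of +4.1 kcal/mol. Within the class, over 51 counted steps, the shift has its median at +4.8 kcal/mol; +3.8 kcal/mol to +7.0 kcal/mol holds eight of ten; among those counted, this step lies inside that span. As to a further step of the class, add 4.8 kcal/mol to its reaction energy at B3LYP-D3(BJ)/def2-SVP to estimate the one at B3LYP-D3(BJ)/def2-TZVP, give or take 2.2 kcal/mol, as far as that span reaches from the median; such a margin covers the move from one level to the other and says nothing of the error left at the second. Worked on this step, -57.2 kcal/mol plus 4.8 kcal/mol makes -52.4 kcal/mol, where B3LYP-D3(BJ)/def2-TZVP gives -53.1 kcal/mol, a gap of 0.7 kcal/mol, inside the margin. This step's reaction energy is better taken from ωB97M-V/def2-TZVP, which on the same geometries gives -63.1 kcal/mol.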